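`C=[N:6][N:1]=[C:5]=NO`

Student: When this chain closes up on itself, what does the route from open chain to ring look like, and where on it does the top lie?

Tutor: Look at the ring of three atoms in which the new bond forms: N6, N1 and C5. In the starting molecule `C=[N:6][N:1]=[C:5]=NO` they stand in a row. N6 carries the terminal methylene group by a double bond and is singly bonded to N1. N1 is doubly bonded to C5, and C5 is doubly bonded on its other side to the nitrogen that bears the hydroxyl group. N6 and C5 are joined to the same atom, N1, but have no bond to each other.

Now the product, `[H]/[O+]=N/[C:5]1=[N:1][N:6]1[CH2-]`. Here N6-C5 forms, so a three-membered ring stands in the drawing, with the methylene carbon hanging outside on N6 and written with a negative formal charge, and the oxygen written with a positive one. Only one bond is made as drawn, and none is lost. The whole change reads `C=[N:6][N:1]=[C:5]=NO>>[H]/[O+]=N/[C:5]1=[N:1][N:6]1[CH2-]`.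

That leaves the things a drawing is silent about. How high is the top of the path? Where between the two ends does it lie? How long is the distance from N6 to C5 at a given point, and how much of a bond is there?

Two conventions before we walk. On energies, barriers are counted from the minimum at the reactant end of the path; unless something else is named they are given in electronic energy, in the gas phase, at B3LYP-D3(BJ)/def2-SVP. On bonding, the bond orders are of Wiberg's kind, in the IAO basis and the charges are IAO charges.

Start in the middle of the walk and keep your eye on the two atoms that are closing the ring. 51% into the stretch of the path in which the bonds change, the electronic energy at B3LYP-D3(BJ)/def2-SVP in the gas phase stands at 39.9 kcal/mol above the minimum at the reactant end of the path; N6-C5 is 1.68 Å long (bond order 0.48).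

You asked where the top lies. In the calculation, the transition state comes at 56% of the stretch of the path in which the bonds change, and judged by how far the bond changes have come, the transition state is central. You may also ask whether there is any resting place on the way; the path has a single stage.

Next, go beyond the top and look at the same pair of atoms again, asking how long the contact is now and what the energy is. 76% into the stretch of the path in which the bonds change, the electronic energy at B3LYP-D3(BJ)/def2-SVP in the gas phase stands at 37.0 kcal/mol above the minimum at the reactant end of the path; N6-C5 is 1.52 Å long (bond order 0.76). Set these values beside those of the middle point yourself and read off what has happened to the length, the bond order and the energy.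

What remains is the height itself. The climb from the open chain to the saddle point comes out as a 40.2 kcal/mol barrier in electronic energy above the minimum at the reactant end of the path at B3LYP-D3(BJ)/def2-SVP in the gas phase. A second energy evaluation on the same geometries yields a 40.1 kcal/mol barrier in electronic energy above the minimum at the reactant end of the path at ωB97M-V/def2-TZVP//B3LYP-D3(BJ)/def2-SVP in the gas phase.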